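Exam task: follow the step `CC(C)(C)OC(=O)[CH:5]=[N+:2]=[N-:9].C[C:6]#[C:1]C(F)F>>CC(C)(C)OC(=O)[C@H:5]1[N:2]=[N:9][C:1](C(F)F)=[C:6]1C` along its path, from the structures to the reaction energy.

The ring in which the bonds change has five atoms: C5, N2, N9, C1 and C6. On the left of the arrow, C5 carries the tert-butyl ester group and one hydrogen and is joined to N2, and N2 is joined to the terminal nitrogen N9. N2 bears the formal positive charge, N9 the formal negative charge. In the other reactant, C6 and C1 are the two carbons of the triple bond: C6 carries a methyl group and C1 the difluoromethyl group. As drawn, from left to right, this step is a 1,3-dipolar cycloaddition of a diazo compound to an alkyne.

Two bonds form, C5-C6 and N9-C1, and these two close the ring. The methyl-bearing carbon C6 ends up bonded to C5, and the carbon with the difluoromethyl group, C1, to N9. In the drawn product C5-N2 drops to a single bond, C6-C1 stands as a double bond, and N2-N9 is drawn double, as it is on the left. C5 keeps its hydrogen and its ester group and is drawn as a stereocentre. The ring of the product holds two neighbouring nitrogens, N2 and N9, and its formal charges are gone.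

Three matters stay open for the path: where the transition state lies, how far the two forming bonds have come there, and how high the barrier stands. Unless the sentence names something else, read every energy as electronic energy at B3LYP-D3(BJ)/def2-SVP in the gas phase and every barrier as measured from the complex of the two partners. The bond orders are of Wiberg's kind, in the IAO basis.

Now the path, read from the reactant end. The path runs in one stage. Where does the transition state lie? The transition state comes at 35% of the stretch of the path in which the bonds change. The pairs to watch at that place are C5 with C6 and N9 with C1: the point at 35% of the stretch of the path in which the bonds change has an electronic energy at B3LYP-D3(BJ)/def2-SVP in the gas phase of 23.1 kcal/mol above the complex of the two partners, with 2.26 Å for C5-C6 (bond order 0.31), 2.19 Å for N9-C1 (0.30). The transition state is s-trans: the non-reacting carbonyl group on C5 has its oxygen on the side of its bond to C5 away from the double bond C5-N2.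

How far have the two forming bonds come at the transition state? Early or late is judged here by the bond orders: on average the two forming bonds have come 29% of their way at the transition state (early under 40%, late over 60%), which makes it early; the place on the way, in per cent of the stretch, is a second measure. How high is the barrier? The calculation gives a 23.1 kcal/mol barrier at B3LYP-D3(BJ)/def2-SVP in the gas phase, in electronic energy, above the complex of the two partners, and beside it stands a 24.6 kcal/mol barrier at ωB97M-V/def2-TZVP//B3LYP-D3(BJ)/def2-SVP in the gas phase, in electronic energy, above the complex of the two partners.

Then C5-C6 and N9-C1 are the bonds to read once more: the point at 97% of the stretch of the path in which the bonds change has an electronic energy at B3LYP-D3(BJ)/def2-SVP in the gas phase of 23.5 kcal/mol below the complex of the two partners, with 1.55 Å for C5-C6 (bond order 0.96), 1.53 Å for N9-C1 (1.01). The point at 97% of that stretch is not the path's end: its energy stands 13.7 kcal/mol above the minimum at the product end of the path. The step comes out with a -37.2 kcal/mol reaction energy at B3LYP-D3(BJ)/def2-SVP in the gas phase, in electronic energy, between the minima at the two ends of the path.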